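Start with what the drawing shows. The reactant `[H]/N=C(/[CH:9]=[O:6])[CH2:7][C:8](=O)[N:5](C)C` is an open chain. In its middle stands an imine carbon, which bears the aldehyde group, C9 with its oxygen O6, on one side and the methylene carbon C7 on the other. C7 carries the hydrogen H7 and is joined to the amide carbonyl carbon C8, and C8 is joined to the nitrogen N5 with its two methyl groups. The product `[H]/N=C1\[CH:7]=[C:8]([O-])[N+:5](C)(C)[C@@H:9]1[OH:6]` is a ring of five atoms: N5, C9, the imine carbon, C7 and C8. To get there, N5-C9 forms and closes the ring, C7-H7 breaks, and O6-H7 forms, so that the aldehyde oxygen ends as a hydroxyl group. In the drawing C9-O6 drops to a single bond, as does the bond from C8 to its oxygen, and C7-C8 rises to a double bond. N5 now has four carbon neighbours and a formal positive charge, and the oxygen on C8 has the formal negative charge. The whole change with its labels is `[H]/N=C(/[CH:9]=[O:6])[CH2:7][C:8](=O)[N:5](C)C>>[H]/N=C1/[C@@H:9]([OH:6])[N+:5](C)(C)[C:8]([O-])=[CH:7]1`.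

What would one expect from this alone? The forecaster reasoned that the lone pair on the amide nitrogen is tied up with the neighbouring carbonyl group and that this makes the nitrogen a reluctant nucleophile. It thought that the nitrogen would be freed only once the hydrogen started to leave the methylene carbon. The forecaster argued that this coupling should make the step costly, and it expected the long trip of the hydrogen to the aldehyde oxygen to add to the price. The forecaster judged the charged product to lie above the neutral reactant, so it expected a late transition state. On the hydrogen, it expected the old bond to carbon to loosen before the new bond to oxygen tightened. The forecaster pictured ring closure and hydrogen transfer as separate motions, so the path should run in two stages.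

Now follow the path. Two conventions are needed: the level is B3LYP-D3(BJ)/def2-SVP in the gas phase and the energies are given in electronic energy, unless something else is named; a barrier is counted from the minimum at the reactant end of the path, and bond orders are Wiberg bond orders in the IAO basis. The place to look in the middle of the stretch is the gap between nitrogen and aldehyde carbon, next to the hydrogen on its methylene carbon: 50% into the stretch of the path in which the bonds change, the electronic energy at B3LYP-D3(BJ)/def2-SVP in the gas phase stands at 28.0 kcal/mol above the minimum at the reactant end of the path; N5-C9 is 1.90 Å long (bond order 0.38), O6-H7 is 2.15 Å long (0.02), C7-H7 is 1.11 Å long (0.86). As for the sequence, along the path C7-H7 lags behind N5-C9. So the guess that the nitrogen would be freed only once the hydrogen started to leave does not hold.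

The next thing to watch is the hydrogen between its two partners, at the top of the profile: 78% into the stretch of the path in which the bonds change, the electronic energy at B3LYP-D3(BJ)/def2-SVP in the gas phase stands at 43.7 kcal/mol above the minimum at the reactant end of the path; N5-C9 is 1.70 Å long (bond order 0.66), O6-H7 is 1.38 Å long (0.34), C7-H7 is 1.36 Å long (0.48). Where is the top of the climb? The transition state comes at 78% of the stretch of the path in which the bonds change. For the climb itself the calculation gives a 43.7 kcal/mol barrier in electronic energy above the minimum at the reactant end of the path at B3LYP-D3(BJ)/def2-SVP in the gas phase. A second functional on the same geometries gives a 43.3 kcal/mol barrier in electronic energy above the minimum at the reactant end of the path at ωB97M-V/def2-TZVP//B3LYP-D3(BJ)/def2-SVP in the gas phase.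

That leaves the four points to settle. On the height: the blind forecast of 35.0 kcal/mol for the barrier in electronic energy above the minimum at the reactant end of the path at B3LYP-D3(BJ)/def2-SVP in the gas phase came out 8.7 kcal/mol too low. On the two bonds to the hydrogen: the blind forecast that C7-H7 would change before O6-H7 along the path does not hold: along the path C7-H7 and O6-H7 change together. On the place of the transition state: the forecast that the transition state would be late does not hold: judged by how far the bond changes have come, the transition state is central. On the shape of the path: the forecast that the path would run in two stages does not hold: along the path the bonds change in one stage.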